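What would a forecaster think first on seeing `CO[C:8]1=[CH:6][CH:7]=[CH:3]CC1.CN(C)C(=O)[C:1]#[CH:2]>>CO[C@@:8]12CC[C@@H:3]([CH:7]=[CH:6]1)[CH:2]=[C:1]2C(=O)N(C)C`? The forecaster reasoned that a diene held cis within its six-membered ring and a linear alkyne should come together with a favourable geometry.

The step drawn here, read from left to right, is a Diels-Alder reaction with an alkyne as the dienophile.

Turning an acyl group about its bond to the alkyne carbon can give more than one saddle point, and only one of them is given here, so its barrier is not shown to be the lowest; a check of eight reactions of amide, aldehyde, trifluoromethyl ketone and diester alkynes (b3lyp-d3bj with def2-svp, up to five starts each) found two to four, the two lowest about the same in height on six, close on two.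

Partner A is `CO[C:8]1=[CH:6][CH:7]=[CH:3]CC1`, which bears C3, C6, C7 and C8, and partner B is `[CH:2]#[C:1]C(=O)N(C)C`, which bears C1 and C2. The drawing settles the connections. C8 bears the methoxy group, C1 bears the dimethylamide group, and C2 carries a hydrogen at the end of the alkyne. C3-C2 and C8-C1 are the new bonds, C6-C7 rises to a double bond, C1-C2 drops from a triple to a double bond, and C8-C6 and C7-C3 drop to single bonds.

The drawing does not settle how these changes share out. The forecaster reasoned that the methoxy group would send electron density to the far end of the diene, C3. It reasoned that the amide carbonyl would leave C2 as the electron-poor site. The forecaster concluded that C3-C2 should run ahead of C8-C1 and should be the shorter of the two at the transition state. The forecaster argued that a tertiary amide would activate the alkyne only moderately, since its nitrogen would donate back into the carbonyl. It also expected alkynes to react somewhat less readily than alkenes. The methoxy diene should make up part of that, and the forecaster inferred a definite height from this balance. The forecaster judged that forming bonds still long and an alkyne still only partly bent would make the transition state central.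

Each of these claims needs its own number. Which orbitals face each other is the thing to settle at the start. The calculation sets the HOMO of partner A at -5.1 eV at B3LYP-D3(BJ)/def2-SVP against the LUMO of partner B at -0.9 eV at B3LYP-D3(BJ)/def2-SVP. The reverse pairing has the HOMO of partner B at -6.8 eV at B3LYP-D3(BJ)/def2-SVP against the LUMO of partner A at -0.4 eV at B3LYP-D3(BJ)/def2-SVP. The gap from the HOMO of partner A to the LUMO of partner B at B3LYP-D3(BJ)/def2-SVP, 4.2 eV, is smaller than the gap from the HOMO of partner B to the LUMO of partner A at B3LYP-D3(BJ)/def2-SVP, 6.4 eV.

Where does the step end in energy, and where is that energy counted from? The ground has to be fixed at the outset. Here the level is ωB97M-V/def2-TZVP//B3LYP-D3(BJ)/def2-SVP in the gas phase, energies are told in electronic energy with zero-point energy and a barrier is measured from the separated molecules, save where something else is named. The step ends with a -43.1 kcal/mol reaction energy in electronic energy with zero-point energy between the separate, relaxed molecules of the two sides at ωB97M-V/def2-TZVP//B3LYP-D3(BJ)/def2-SVP in the gas phase.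

What stands in the way of getting there? The transition state carries a barrier that comes to 19.4 kcal/mol in electronic energy with zero-point energy above the separated molecules at ωB97M-V/def2-TZVP//B3LYP-D3(BJ)/def2-SVP in the gas phase. The blind forecast of 19.0 kcal/mol for the barrier in electronic energy with zero-point energy above the separated molecules at ωB97M-V/def2-TZVP//B3LYP-D3(BJ)/def2-SVP in the gas phase lies 0.4 kcal/mol under the calculated value and counts as a hit.

Where are the atoms at that saddle point? Take C3 and C2 to begin with: the optimised structure has a C3-C2 distance of 1.97 Å at the transition state. The forecast of 2.15 Å for C3-C2 is 0.18 Å longer than the calculated value.

What of the other pair, C8 and C1? Here the calculation has a C8-C1 distance of 2.91 Å. The forecast of 2.45 Å for C8-C1 is 0.46 Å shorter than the calculated value.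

A distance means little without its end point. The finished ring has a C3-C2 distance of 1.52 Å at the product end of the path and a C8-C1 distance of 1.54 Å.

Distances leave a further question open, and answering it takes a definition. The bond orders are of Wiberg's kind, in the IAO basis and the charges are IAO charges, at B3LYP-D3(BJ)/def2-SVP. How much charge has crossed between the partners by the saddle point? Partner A has given up 0.24 e of charge at the transition state, and partner B has taken up 0.24 e of charge at the transition state.

And the bonds themselves? The saddle point shows C3-C2 with a bond order of 0.46 at the transition state and C8-C1 with a bond order of 0.10. Inside the ring of six reacting atoms, the calculation has C6-C7 with a bond order of 1.34, C8-C6 with a bond order of 1.47 and C7-C3 with a bond order of 1.39. The link between the alkyne carbons stands as C1-C2 with a bond order of 2.38.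

Does anything halt the atoms on their way? The path runs in two stages through a single transition state, with no minimum between them.

How far has each new bond come by then? C3-C2 has made 46% of its change in bond order at the transition state, and C8-C1 has made 10% of its change in bond order. The two forming bonds have made 28% of their change in bond order on average.

Where on the path does that place the saddle point? The blind forecast that the transition state would be central does not hold: the transition state is early.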